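Let us begin with what the forecaster could see: the two structures, the bonds that change, the level, the medium and the question. It could see no number from the calculation. We write the step on the board as it saw it: `C/[CH:5]=[CH:4]/[CH:8]=[CH2:1].COC(=O)OC[CH:3]=[O:7]>>COC(=O)OC[C@@H:3]1[CH2:1][CH:8]=[CH:4][C@H:5](C)[O:7]1`.

As drawn, from left to right, this step is a hetero-Diels-Alder reaction of a diene with a heterodienophile.

Partner A is `[CH2:1]=[CH:8]/[CH:4]=[CH:5]/C`, which bears C1, C4, C5 and C8, and partner B is `COC(=O)OC[CH:3]=[O:7]`, which bears C3 and O7.

We read the drawing slowly. Partner A is a chain of four carbons, C5, C4, C8 and C1, with a methyl group on C5 and a methylene end at C1. Partner B carries a carbonyl group, C3 double-bonded to O7, and C3 also holds the methylene of the carbonate side chain. Two bonds form, C1-C3 and C5-O7, and a ring of six atoms closes with O7 in it. C8-C4 rises to a double bond, while C1-C8, C4-C5 and C3-O7 each drop to a single bond. The path we follow is the endo one.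

Now we stand beside the forecaster for a moment. The forecaster reasoned that C3 should be the electrophilic end of the carbonyl group and that C1 should be its nucleophilic partner. It expected C1-C3 to be fairly developed at the saddle point. The forecaster reasoned that the methyl group on C5 should slow the approach of O7 to that terminus and make C1 somewhat richer in electrons. It expected C5-O7 to stay long. The forecaster guessed a length for each of the two forming bonds, with the carbon-oxygen one clearly the longer. The forecaster reasoned that the side chain on C3 would activate the aldehyde only mildly. With no catalyst and no polar medium to help, the forecaster expected the barrier to pay for that. The forecaster concluded that the transition state would sit centrally between the reactants and the ring, with one bond fairly developed and the other still long.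

We turn to the calculation, and we take the height of the climb to begin with. What follows is electronic energy at B3LYP-D3(BJ)/def2-SVP in the gas phase, with each barrier counted from the separated molecules, wherever nothing else is named. On the same structures, another treatment gives a barrier that comes to 16.1 kcal/mol in electronic energy above the separated molecules at M06-2X/6-31G(d)//B3LYP-D3(BJ)/def2-SVP in the gas phase. Next comes a barrier that comes to 14.9 kcal/mol in electronic energy above the separated molecules at PBE0-D3(BJ)/def2-TZVP//B3LYP-D3(BJ)/def2-SVP in the gas phase. Then we write down a barrier that comes to 13.0 kcal/mol in electronic energy above the separated molecules at B3LYP-D3(BJ)/6-31G(d)//B3LYP-D3(BJ)/def2-SVP in the gas phase. Back at the setting we started from, we can set the parts of the barrier side by side: the 25.0 kcal/mol of electronic energy to distort partner A, the 16.6 kcal/mol of electronic energy to distort partner B and the electronic interaction energy of -27.8 kcal/mol between them add up to the barrier of 13.8 kcal/mol in electronic energy above the separated molecules at B3LYP-D3(BJ)/def2-SVP in the gas phase. The blind forecast of 24.0 kcal/mol for the barrier in electronic energy above the separated molecules at B3LYP-D3(BJ)/def2-SVP in the gas phase turned out 10.2 kcal/mol too high.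

What about a continuum medium around the partners? Going from the gas phase to the SMD (solvation model based on density) continuum model of toluene at B3LYP-D3(BJ)/def2-SVP, in electronic energy, raises the barrier, counted from the separated molecules, by 1.8 kcal/mol. Going from the gas phase to the SMD (solvation model based on density) continuum model of acetonitrile at B3LYP-D3(BJ)/def2-SVP, in electronic energy, raises the barrier, counted from the separated molecules, by 3.1 kcal/mol. The step as a whole comes with a reaction energy of -29.0 kcal/mol in electronic energy between the separate, relaxed molecules of the two sides at B3LYP-D3(BJ)/def2-SVP in the gas phase.

Now the geometry, where the ring has to close. The product has C1-C3 measuring 1.53 Å at the product end of the path and C5-O7 measuring 1.43 Å. The optimised saddle point has C1-C3 measuring 2.01 Å at the transition state. The forecast of 2.05 Å for C1-C3 turned out 0.04 Å too long, which counts as a hit. The other forming bond appears there as C5-O7 measuring 2.10 Å. The forecast of 2.35 Å for C5-O7 turned out 0.25 Å too long.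

Crossing the saddle comes with a single imaginary frequency of 525i cm-1. C1-C3 makes up 74% of the stretching of the two forming bonds in the imaginary mode, and C5-O7 makes up 26% of the stretching of the two forming bonds in the imaginary mode. Along the path the bonds change in one stage.

One convention goes on the board now: charges are IAO charges and bond orders are Wiberg bond orders in the IAO basis. With that settled, the saddle point carries C1-C3 with a bond order of 0.49 at the transition state and C5-O7 with a bond order of 0.31. Along the old diene chain we write C8-C4 with a bond order of 1.42, C1-C8 with a bond order of 1.39 and C4-C5 with a bond order of 1.45. The carbonyl link shows C3-O7 with a bond order of 1.43. C1-C3 has covered 49% of the way to its product bond order, and C5-O7 has covered 32% of the way to its product bond order. The two forming bonds have made 40% of their change in bond order on average. As to the look of the saddle point, the blind forecast that the transition state would be central holds: this is a central transition state.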